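`[Cl:3][C:1][Cl:4].CC(C)(c1ccc(Br)cc1)[C:8]#[CH:5]>>CC(C)(c1ccc(Br)cc1)[C:8]1=[CH:5][C:1]1([Cl:3])[Cl:4]`

`[Cl:3][C:1][Cl:4].CC(C)(C(F)(F)F)[C:8]#[CH:5]>>CC(C)(C(F)(F)F)[C:8]1=[CH:5][C:1]1([Cl:3])[Cl:4]`

One class holds both reactions shown: taken from left to right as drawn, either one is an addition of a singlet carbene to an alkyne (a cyclopropene forms).

One change separates the two: the 4-bromophenyl member carries a 4-bromophenyl group where the trifluoromethyl member carries a trifluoromethyl group. Left-hand side, in both members: two separate molecules. One is the carbene, C1 with two chlorines, Cl3 and Cl4, and two bonds in all. The other is a terminal alkyne, with hydrogen on C5 and, on C8, a carbon bearing two methyl groups and the changed group. Right-hand side: one molecule, a cyclopropene, with a three-membered ring. Its ring atoms are C1, C5 and C8. New bonds, the same two in both members: C1-C5 and C1-C8. No drawn bond breaks outright. What is gone is the triple bond: C5-C8 is triple on the left and double on the right, inside the ring. C1 has four bonds on the right, the two new ones plus those to Cl3 and Cl4.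

Now the group. In the 4-bromophenyl member it is a benzene ring joined through one ring carbon, with bromine on the ring carbon opposite. In the trifluoromethyl member it is one carbon with three fluorines. On both sides of either reaction it is bonded to the carbon with the two methyl groups. That carbon is next to C8. The changed group stands one atom further off, on no atom whose bonds change.

Reactants and products keep the structures optimised at B3LYP-D3(BJ)/def2-SVP, at whichever level their energy is computed; lower means further towards the negative; at 1.0 kcal/mol or less apart, two reaction energies are too close to call; the four reaction energies are electronic energies, computed for the gas phase; either member's reaction energy is a difference between the separate, relaxed molecules of the two sides: right-hand side less left-hand side.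

The 4-bromophenyl member's reaction energy at B3LYP/def2-SVP amounts to -66.6 kcal/mol, the trifluoromethyl member's to -67.8 kcal/mol: the trifluoromethyl member is lower in reaction energy by 1.2 kcal/mol.

The 4-bromophenyl member has a reaction energy of -74.1 kcal/mol at B3LYP-D3(BJ)/def2-SVP, the trifluoromethyl member one of -74.4 kcal/mol: a difference of 0.3 kcal/mol, too close to call.

The trifluoromethyl member's reaction energy less the 4-bromophenyl member's equals the energy of an exchange on paper, in which the trifluoromethyl member's reaction runs forwards and the 4-bromophenyl member's backwards.

On going from B3LYP/def2-SVP to B3LYP-D3(BJ)/def2-SVP the reaction energy of the 4-bromophenyl member shifts by -7.5 kcal/mol, the one of the trifluoromethyl member by -6.6 kcal/mol; with its sign, the difference is -1.2 kcal/mol before and -0.3 kcal/mol after the change, 0.9 kcal/mol apart.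

For 177 pairs from 135 reactions of the class, a reaction energy shifts by 4.7 kcal/mol in the median, a difference by 0.4 kcal/mol (sizes only); eight in ten differences change by 1.0 kcal/mol at most; for the 55 pairs that can be ranked at B3LYP/def2-SVP, the ranking at B3LYP-D3(BJ)/def2-SVP is the same in 42, reversed in 1 and too close to call in 12; that count includes this pair.

If a further pair from the class is to be judged, estimate the difference at B3LYP-D3(BJ)/def2-SVP by the one at B3LYP/def2-SVP; eight times out of ten the two lie within 1.0 kcal/mol; the ranking is kept in 42 of 55 ranked pairs; for a single reaction energy the median shift is 4.7 kcal/mol, two times the difference's 0.4 kcal/mol or more; what is measured is the change of level, not the error of either level.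

Carried over unchanged, this pair's difference would be off by 0.9 kcal/mol, within the 1.0 kcal/mol allowed; at B3LYP/def2-SVP the lower reaction energy belongs to the trifluoromethyl member; at B3LYP-D3(BJ)/def2-SVP the call is too close.

How often such an estimate holds was counted on some computed cases of the class; for further cases it may hold less often.

With the geometries unchanged, a better level, ωB97M-V/def2-TZVP, gives reaction energies of -67.9 kcal/mol for the 4-bromophenyl member and -68.4 kcal/mol for the trifluoromethyl member.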